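`C[C:4]#[N+:9][C-:2](c1ccc(C#N)cc1)[CH:5]=[C:8](C)[CH3:3]>>C/[CH:4]=[N:9]/[C:2](c1ccc(C#N)cc1)=[CH:5]\[C:8](C)=[CH2:3]`

`C[C:4]#[N+:9][C-:2](c1ccco1)[CH:5]=[C:8](C)[CH3:3]>>C/[CH:4]=[N:9]/[C:2](c1ccco1)=[CH:5]\[C:8](C)=[CH2:3]`

One class holds both reactions shown: taken from left to right as drawn, either one is a [1,6] shift of hydrogen from a methyl group, cis to the dipole on the far carbon of the vinyl group, to the nitrile carbon of a C-vinyl nitrile ylide, giving a 2-azatriene.

The 4-cyanophenyl member and the 2-furyl member share one chain of reacting atoms, C4, N9, C2, C5, C8 and C3, with a methyl group on C4 and another on C8. On the left-hand side of each reaction, N9 bears a formal positive charge and C2 a formal negative charge, C5 and C8 are the two ends of a carbon-carbon double bond, and H3 stands on C3, a methyl carbon. The right-hand side bears no formal charges, and the former H3 stands on C4. H3-C4 is the new bond, and H3-C3 is lost. C3-C8 rises to a double bond, which makes C3 a terminal methylene carbon. C5-C2 also rises to a double bond, and C8-C5 drops to a single bond. The carbon-nitrogen triple bond of the left-hand side is a double bond on the right-hand side.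

The group that differs stands on C2 on both sides: 4-cyanophenyl in the 4-cyanophenyl member, 2-furyl in the 2-furyl member. C2 is an atom whose bonds change, so the group sits directly on one end of C5-C2. C2 lies two bonds from C4 through N9, and three bonds from C3 through C5 and C8. The 4-cyanophenyl group is a six-membered carbon ring, bound through the ring carbon opposite the cyano group. The 2-furyl group is a five-membered ring with one oxygen, bound through the ring carbon next to that oxygen.

The reaction energies compared are electronic ones, for the gas phase; reaction energies are ranked with their signs, the more negative being the lower, and not ranked at 1.0 kcal/mol or less apart; the same structures, those optimised at B3LYP-D3(BJ)/def2-SVP, are used at both levels; one definition serves both members: right-hand side less left-hand side, taken between the reactant and the product, each at its lowest located minimum.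

At B3LYP-D3(BJ)/def2-SVP the reaction energy of the 4-cyanophenyl member is -17.3 kcal/mol and that of the 2-furyl member -20.5 kcal/mol; the difference comes to 3.2 kcal/mol, and the lower value belongs to the 2-furyl member.

At B3LYP-D3(BJ)/def2-TZVP, -18.2 kcal/mol is computed as the reaction energy of the 4-cyanophenyl member, -21.5 kcal/mol as that of the 2-furyl member; the 2-furyl member's reaction energy is the lower of the two, by 3.3 kcal/mol.

The difference, the 2-furyl member's reaction energy less the 4-cyanophenyl member's, is itself a reaction energy: that of a formal exchange, the 2-furyl member's reaction run forwards and the 4-cyanophenyl member's run backwards.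

From B3LYP-D3(BJ)/def2-SVP to B3LYP-D3(BJ)/def2-TZVP, -0.9 kcal/mol is the shift of the 4-cyanophenyl member's reaction energy and -1.0 kcal/mol that of the 2-furyl member's; with its sign, the difference is -3.2 kcal/mol before and -3.3 kcal/mol after the change, 0.1 kcal/mol apart.

In this class, where 123 pairs of 113 reactions are counted, one reaction energy shifts by 0.7 kcal/mol and a pair's difference by 0.4 kcal/mol (median sizes); in eight pairs out of ten the difference changes by 0.7 kcal/mol at most; of 88 pairs with a lower member at B3LYP-D3(BJ)/def2-SVP, that member is still the lower at B3LYP-D3(BJ)/def2-TZVP in 77, the other one in none, and the call is too close in 11; the pairs counted for the class include this pair.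

On a further pair from this class, the difference at B3LYP-D3(BJ)/def2-SVP is kept as the estimate at B3LYP-D3(BJ)/def2-TZVP, with 0.7 kcal/mol either way covering eight cases out of ten; in 77 of the 88 ranked pairs the lower member stays the same; a difference changes by 0.4 kcal/mol in the median, a reaction energy on its own shifts by 0.7 kcal/mol: more, though not twice as much; agreement between the two settings is counted; the accuracy of either level is a separate matter.

In this pair the difference changes by 0.1 kcal/mol, within the rule's 0.7 kcal/mol; at B3LYP-D3(BJ)/def2-SVP as at B3LYP-D3(BJ)/def2-TZVP, the lower reaction energy belongs to the 2-furyl member.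

How often such an estimate holds was counted on some computed cases of the class; for further cases it may hold less often.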